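The forecaster pictured silicon caught between two heteroatoms on seeing `C[C:6](=[O:8])[N:5](C)[SiH2:2]C1CCCC1>>C/[C:6]([O:8][SiH2:2]C1CCCC1)=[N:5]\C`. The step drawn here, read from left to right, is a 1,3-shift of a silyl group from nitrogen to oxygen. On the left of the drawing, Si2 carries the cyclopentyl group, two hydrogens and N5. N5 carries a methyl group and C6, and C6 carries a second methyl group and a double bond to O8. On the right, Si2 is joined to O8, and N5 is joined to C6 by a double bond. Si2-O8 forms and Si2-N5 breaks, while N5-C6 rises to a double bond and C6-O8 drops to a single bond. The cyclopentyl group and the two hydrogens stay on silicon in both drawings.

The forecaster pictured a transition state with Si2 bound to both N5 and O8. Silicon would then be five-coordinate, and the forecaster mistakenly placed the two heteroatoms roughly axial on a trigonal bipyramid (both are bonded to C6, so at most one can be axial). The forecaster reasoned that silicon would tolerate such an arrangement well. It argued that the amide would already hold the oxygen close to silicon, and that the bridged arrangement would therefore be within reach. It also argued that the methyl groups on C6 and N5 would make both heteroatoms good donors toward silicon, and that this donation would stabilise the bridge. The cyclopentyl group should change the picture only slightly. The forecaster judged the barrier from these points. In its mistaken picture, two axial partners on a pentacoordinate silicon should stretch both bonds to it. The forecaster expected Si2-O8 to be slightly shorter than Si2-N5, since it thought oxygen the smaller atom. The forecaster pictured silicon nearly symmetrically placed between N5 and O8, and it concluded that the transition state would be central.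

The calculation comes next. Unless the sentence names something else, read every energy as electronic energy at ωB97M-V/def2-TZVP on geometries from B3LYP-D3(BJ)/def2-SVP in the gas phase and every barrier as measured from the minimum at the reactant end of the path. The path runs in one stage. The energy needed to reach the saddle point is a barrier of 13.2 kcal/mol above the minimum at the reactant end of the path, in electronic energy at ωB97M-V/def2-TZVP//B3LYP-D3(BJ)/def2-SVP in the gas phase. The blind forecast of 24.0 kcal/mol for the barrier in electronic energy above the minimum at the reactant end of the path at ωB97M-V/def2-TZVP//B3LYP-D3(BJ)/def2-SVP in the gas phase came out 10.8 kcal/mol too high. The balance of the two ends is a reaction energy that comes to 4.8 kcal/mol between the minima at the two ends of the path, in electronic energy at ωB97M-V/def2-TZVP//B3LYP-D3(BJ)/def2-SVP in the gas phase.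

The geometry comes after the energies. The bond to nitrogen enters as Si2-N5 at 1.80 Å at the reactant end of the path and stretches to Si2-N5 at 2.02 Å at the transition state. The forecast of 2.10 Å for Si2-N5 came out 0.08 Å too long, which counts as a hit. The optimised saddle point has Si2-O8 at 1.94 Å, and the new bond ends as Si2-O8 at 1.72 Å at the product end of the path. The blind forecast of 2.05 Å for Si2-O8 at the transition state came out 0.11 Å too long, which counts as a hit.

The electronic side of the step needs its own convention. Bond orders are Wiberg bond orders in the IAO basis and charges are IAO charges, at B3LYP-D3(BJ)/def2-SVP. The saddle point shows a bond order of 0.44 for Si2-O8 at the transition state and a bond order of 0.47 for Si2-N5. Within the amide frame stand a bond order of 1.53 for N5-C6 and a bond order of 1.30 for C6-O8. The charges run from a charge of 0.87 e on Si2 at the reactant end of the path to a charge of 0.91 e on Si2 at the transition state. The next pair runs from a charge of -0.43 e on N5 at the reactant end of the path to a charge of -0.35 e on N5 at the transition state. A third pair runs from a charge of -0.49 e on O8 at the reactant end of the path to a charge of -0.53 e on O8 at the transition state. As for progress along the path, Si2-O8 stands at 58% of its change in bond order, and Si2-N5 stands at 45% of its change in bond order. On average the two forming and breaking bonds stand at 51% of their change in bond order. The blind forecast that the transition state would be central holds: the transition state is central.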